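The step as drawn: `CC[C:6]#[N+:4][CH-:3]/[C:8](C(F)(F)F)=[N:1]/C>>CC[c:6]1[n:4][cH:3][c:8](C(F)(F)F)[n:1]1C`. The step drawn here, read from left to right, is a ring closure of a C-imidoyl nitrile ylide to an imidazole.

What sits on the reacting atoms? C6 carries an ethyl group and a triple bond to N4, which bears the formal positive charge. C3, the next atom along the chain, bears one hydrogen and the formal negative charge. C8 carries the trifluoromethyl group and a double bond to N1, and N1 carries a methyl group.

Which bond is new? C6-N1 forms. It joins the two ends of the chain, and a five-membered ring closes.

Which bonds change their order? With the ring written in localised bonds, C6-N4 drops to a double bond, C8-N1 drops to a single bond, and C3-C8 rises to a double bond. The formal charges on N4 and C3 are gone, and the product is neutral.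

Where do the groups stand in the ring? N1 has C6 and C8 as its ring neighbours, so the ethyl group and the trifluoromethyl group sit on the two ring atoms bonded to the nitrogen that bears the methyl group.

The geometries are those optimised in the gas phase, and a solvent model enters by single-point energies on them; every barrier is taken from the reactant at its lowest located minimum; all barriers rest on electronic energies from B3LYP-D3(BJ)/def2-SVP. This step's barrier stands at 1.1 kcal/mol in the gas phase and at 1.5 kcal/mol in a conductor-like polarizable continuum model of toluene: a change of +0.4 kcal/mol. Among the steps counted for the class, 64 in all, the same change of medium shifts the barrier by +0.5 kcal/mol in the median, and by +0.2 kcal/mol to +0.8 kcal/mol in eight of ten; this step, itself counted, lies within that span. Should a further step of the class come up, add 0.5 kcal/mol to its barrier in the gas phase to estimate the one in the conductor-like model of toluene, in most cases within 0.3 kcal/mol, the farthest that the span runs from its median; what the margin covers is the shift's spread among the counted steps, not a model's error; at 0.3 kcal/mol the margin is over half of the median's 0.5 kcal/mol: the rule says which way the barrier shifts rather than how far. Carried out on this step, the rule gives 1.1 kcal/mol plus 0.5 kcal/mol, that is 1.6 kcal/mol; computed in the conductor-like model of toluene, the barrier is 1.5 kcal/mol, so that 0.1 kcal/mol lies between the two, inside the margin; had nothing been added, 0.4 kcal/mol would lie between the two.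

How often such an estimate holds was counted on some computed cases of the class; for further cases it may hold less often.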